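All four paths start from the same two molecules, the diene `C=CC(=C)OC(C)=O` and the aldehyde `O=CCF`, and all four join them into a six-membered ring that holds one oxygen atom. With its atoms labelled, the diene reads `CC(=O)O[C:6]([CH:4]=[CH2:1])=[CH2:9]`: C1 and C9 are its two methylene ends, C4 and C6 are its inner carbons, and the ester group is joined to C6 through an oxygen atom. The aldehyde reads `FC[CH:7]=[O:2]`: C7 carries O2 by a double bond and also bears the fluoromethyl group. On every path, C4-C6 rises to a double bond in the product, while C1-C4, C6-C9 and C7-O2 each drop to a single bond.

The fork lies in which ends meet. The para orientation is drawn as `CC(=O)O[C:6]([CH:4]=[CH2:1])=[CH2:9].FC[CH:7]=[O:2]>>CC(=O)O[C:6]1=[CH:4][CH2:1][C@H:7](CF)[O:2][CH2:9]1`: here C1-C7 and C9-O2 form. The meta orientation is drawn as `CC(=O)O[C:6]([CH:4]=[CH2:1])=[CH2:9].FC[CH:7]=[O:2]>>CC(=O)O[C:6]1=[CH:4][CH2:1][O:2][C@@H:7](CF)[CH2:9]1`: here C9-C7 and C1-O2 form. Each orientation comes in two shapes, exo and endo, and in each of them the reacting atoms of the transition state form a ring of six atoms. The exo para path ends in `CC(=O)OC1=CC[C@H](CF)OC1`, the endo para path in `CC(=O)OC1=CC[C@@H](CF)OC1`, and both meta paths in `CC(=O)OC1=CCO[C@@H](CF)C1`. The para products are drawn as mirror images, but the hand shown is arbitrary: each path, para or meta, gives both enantiomers of its product. How high is each barrier? Which path has the smallest one? How evenly do the two new bonds grow on each path, and where along its path does each transition state lie?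

To follow the new bonds, a scale is needed: bond orders are Wiberg bond orders in the IAO basis, at B3LYP-D3(BJ)/def2-SVP. Start with the para orientation in its exo shape. The optimised structure has 2.06 Å for C1-C7 and 2.06 Å for C9-O2 at the transition state of the exo para path, and the two forming bonds have made 40% of their change in bond order on average. In the meta orientation with the exo shape, the new bonds are C9-C7 and C1-O2. The saddle point there shows 2.00 Å for C9-C7 and 2.13 Å for C1-O2 at the transition state of the exo meta path, and the two forming bonds have made 40% of their change in bond order on average. The meta orientation in its endo shape comes with 1.95 Å for C9-C7 and 2.17 Å for C1-O2 at the transition state of the endo meta path, and the two forming bonds have made 41% of their change in bond order on average. Back in the para orientation, the endo shape comes with 2.02 Å for C1-C7 and 2.04 Å for C9-O2 at the transition state of the endo para path, and the two forming bonds have made 41% of their change in bond order on average.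

With the four saddle points drawn, the energies can come in. Here the level is ωB97M-V/def2-TZVP//B3LYP-D3(BJ)/def2-SVP in the gas phase, energies are told in electronic energy and a barrier is measured from the separated molecules, save where something else is named. For the four paths, in rising order of the barrier in electronic energy above the separated molecules at ωB97M-V/def2-TZVP//B3LYP-D3(BJ)/def2-SVP in the gas phase: the endo meta path, 18.4 kcal/mol; the exo meta path, 21.5 kcal/mol, and the endo para path, 22.3 kcal/mol, about the same; the exo para path, 24.3 kcal/mol. Within the meta orientation, the barrier in electronic energy above the separated molecules at ωB97M-V/def2-TZVP//B3LYP-D3(BJ)/def2-SVP in the gas phase of the endo meta path lies 3.1 kcal/mol below that of the exo meta path. Between these two shapes, the endo meta path is favoured over the exo meta path, of the paths computed. Across the orientations, the barrier in electronic energy above the separated molecules at ωB97M-V/def2-TZVP//B3LYP-D3(BJ)/def2-SVP in the gas phase of the endo meta path lies 3.9 kcal/mol below that of the endo para path. In the remaining comparison, the barrier in electronic energy above the separated molecules at ωB97M-V/def2-TZVP//B3LYP-D3(BJ)/def2-SVP in the gas phase of the endo meta path lies 5.9 kcal/mol below that of the exo para path. The series has a range of 5.9 kcal/mol between the lowest and the highest value of the barrier in electronic energy above the separated molecules at ωB97M-V/def2-TZVP//B3LYP-D3(BJ)/def2-SVP in the gas phase in the series.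

How do the products compare? In rising order of the reaction energy in electronic energy between the separate, relaxed molecules of the two sides at ωB97M-V/def2-TZVP//B3LYP-D3(BJ)/def2-SVP in the gas phase: the exo meta path, -31.9 kcal/mol, and the endo para path, -31.0 kcal/mol, and the exo para path, -31.0 kcal/mol, and the endo meta path, -30.9 kcal/mol, about the same.

What sets the saddle points apart? One measure is how evenly the two new bonds have grown, the synchronicity. In rising order of the synchronicity at the transition state: the endo meta path, 0.73, and the exo meta path, 0.77, about the same; the exo para path, 0.86, and the endo para path, 0.87, about the same. Taking the two meta paths in turn, at the transition state of the exo meta path, C1-O2 is less advanced than C9-C7, and at the transition state of the endo meta path, C1-O2 is less advanced than C9-C7. Where along its path does each saddle point lie? The transition state of the exo para path is early, and the transition state of the exo meta path is early. The transition state of the endo meta path is central, and the transition state of the endo para path is central.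

The level used for the geometries carries barriers of its own, one for each path. The first is a 19.0 kcal/mol barrier in electronic energy above the separated molecules at B3LYP-D3(BJ)/def2-SVP in the gas phase on the exo para path. The second is a 16.5 kcal/mol barrier in electronic energy above the separated molecules at B3LYP-D3(BJ)/def2-SVP in the gas phase on the exo meta path. The third is a 12.4 kcal/mol barrier in electronic energy above the separated molecules at B3LYP-D3(BJ)/def2-SVP in the gas phase on the endo meta path. The fourth is a 15.9 kcal/mol barrier in electronic energy above the separated molecules at B3LYP-D3(BJ)/def2-SVP in the gas phase on the endo para path.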